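The one bond to be broken in `[H]/N=[C:3]1\[C-:1](C)[C@@H:7](C)[NH2+:9]1>>[H]/N=[C:3](\[C:1](C)=[CH:7]/C)[NH2:9]` is N9-C7. Sorted by what happens to the bonds, this step stands with steps that start from one molecule, from a public data set, recomputed alike, in which likewise a carbon-nitrogen bond breaks and a carbon-carbon single bond becomes a double bond. The sorting looks at the changing bonds and at which of them share an atom, at nothing beyond in the molecule; the members hold up to 10 non-hydrogen atoms.

What is the starting molecule? It is a single neutral molecule built on a four-membered ring that runs from C3 to C1, on to C7, on to N9 and back to C3.

What sits at those ring atoms? C1 carries a formal negative charge and a methyl group. C7 carries a methyl group and one hydrogen, and it is a stereocentre. N9 carries a formal positive charge and two hydrogens. C3 carries, outside the ring, a double bond to an imine nitrogen that bears one hydrogen.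

Which change does the drawing demand? N9-C7 breaks and the ring opens, and C1-C7 rises to a double bond. At the saddle point the reacting atoms C1, C3, C7 and N9 form a ring of four atoms.

What is new in the product? It is an uncharged open chain: the new double bond links C1 to C7, and N9 is an amino group on C3.

Electronic energies in the gas phase, barriers from the minimum at the reactant end of the path; both levels on geometries from B3LYP-D3(BJ)/def2-SVP.

This step's barrier is 17.4 kcal/mol at M06-2X/def2-TZVP and 16.3 kcal/mol at ωB97M-V/def2-TZVP: it moves by -1.1 kcal/mol. Of its class 87 steps are computed alike: for them that move has a median of -0.9 kcal/mol, and eight of ten lie between -1.5 kcal/mol and -0.3 kcal/mol: this step lies inside that span. The barrier at M06-2X/def2-TZVP with the class's median added came within 0.6 kcal/mol of the barrier at ωB97M-V/def2-TZVP in eight of ten or more of these steps: allow for as much on a next step of the class. This step's own two misses: 1.1 kcal/mol with nothing added, 0.2 kcal/mol with the median added (16.5 kcal/mol against 16.3 kcal/mol); the second is within the allowance. This step is one of the 87 steps counted.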